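What can the structures settle before any energy is named? The reaction as drawn is `CC(C)(c1c(F)c(F)c(F)c(F)c1F)[C:2]#[CH:5].Cl[B:9](Cl)[Cl:3]>>CC(C)(c1c(F)c(F)c(F)c(F)c1F)/[C:2](=[CH:5]/[B:9](Cl)Cl)[Cl:3]`. C5 is the terminal carbon of the alkyne and carries one hydrogen. C2, its partner in the triple bond, carries a quaternary carbon. That quaternary carbon bears two methyl groups and a pentafluorophenyl ring. B9 carries three chlorine atoms. In the product, C5-B9 forms, C2-Cl3 forms and B9-Cl3 breaks, and C5-C2, a triple bond on the left, stands as a double bond on the right. The step drawn here, read from left to right, is a haloboration of an alkyne, boron and the halogen adding to one side over four centres.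

How high is the barrier of this step? And what does that question leave open: which kind of energy, which level, which medium? Here the level is ωB97M-V/def2-TZVP//B3LYP-D3(BJ)/def2-SVP in the gas phase, energies are told in electronic energy and a barrier is measured from the separated molecules, save where something else is named. For this saddle point the calculation finds a barrier of 11.4 kcal/mol in electronic energy above the separated molecules at ωB97M-V/def2-TZVP//B3LYP-D3(BJ)/def2-SVP in the gas phase.

What happens once vibrations count? Zero-point motion brings a barrier of 11.8 kcal/mol in electronic energy with zero-point energy above the separated molecules at ωB97M-V/def2-TZVP//B3LYP-D3(BJ)/def2-SVP in the gas phase. Next in the sequence comes a barrier of 11.5 kcal/mol in enthalpy above the separated molecules at ωB97M-V/def2-TZVP//B3LYP-D3(BJ)/def2-SVP in the gas phase.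

What does free energy add to this? The free energy of activation is the difference in free energy between the saddle point and the separated molecules at a stated temperature and standard state. The computed value is a barrier of 23.5 kcal/mol in free energy (harmonic, 1 atm) above the separated molecules at ωB97M-V/def2-TZVP//B3LYP-D3(BJ)/def2-SVP in the gas phase. On the geometry's own level, the barrier, counted from the separated molecules, rises by 12.1 kcal/mol when free energy (harmonic, 1 atm) takes the place of electronic energy at B3LYP-D3(BJ)/def2-SVP in the gas phase. Does the handling of the low modes matter? With Grimme's treatment the step has a barrier of 25.0 kcal/mol in free energy (low modes after Grimme, 1 atm) above the separated molecules at ωB97M-V/def2-TZVP//B3LYP-D3(BJ)/def2-SVP in the gas phase. The standard state is the remaining choice, and it brings a barrier of 21.6 kcal/mol in free energy (harmonic, 1 M) above the separated molecules at ωB97M-V/def2-TZVP//B3LYP-D3(BJ)/def2-SVP in the gas phase. Both choices applied at once give a barrier of 23.1 kcal/mol in free energy (low modes after Grimme, 1 M) above the separated molecules at ωB97M-V/def2-TZVP//B3LYP-D3(BJ)/def2-SVP in the gas phase.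

Do other levels give one answer on the same geometries? One set of structures, the saddle point and the minima on both sides as optimised at B3LYP-D3(BJ)/def2-SVP, gives a barrier in electronic energy above the separated molecules in the gas phase of 6.6 kcal/mol at B3LYP-D3(BJ)/def2-SVP, 5.0 kcal/mol at B3LYP-D3(BJ)/6-31G(d), 3.6 kcal/mol at PBE0-D3(BJ)/def2-SVP, 9.3 kcal/mol at ωB97X-D/def2-SVP and 11.4 kcal/mol at ωB97M-V/def2-TZVP. Each shift can be taken on its own. With the functional kept, going from B3LYP-D3(BJ)/def2-SVP to B3LYP-D3(BJ)/6-31G(d)//B3LYP-D3(BJ)/def2-SVP, in electronic energy in the gas phase, lowers the barrier, counted from the separated molecules, by 1.6 kcal/mol. With the functional changed, going from B3LYP-D3(BJ)/def2-SVP to PBE0-D3(BJ)/def2-SVP//B3LYP-D3(BJ)/def2-SVP, in electronic energy in the gas phase, lowers the barrier, counted from the separated molecules, by 3.0 kcal/mol. The remaining functional tells its own story: going from B3LYP-D3(BJ)/def2-SVP to ωB97X-D/def2-SVP//B3LYP-D3(BJ)/def2-SVP, in electronic energy in the gas phase, raises the barrier, counted from the separated molecules, by 2.7 kcal/mol.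

What does a surrounding continuum do? Two solvents, each with two models, remain to be asked about. For the first solvent, at B3LYP-D3(BJ)/def2-SVP, in electronic energy, a conductor-like polarizable continuum model of toluene in place of the gas phase lowers the barrier, counted from the separated molecules, by 2.7 kcal/mol, and at B3LYP-D3(BJ)/def2-SVP, in electronic energy, the SMD (solvation model based on density) continuum model of toluene in place of the gas phase lowers the barrier, counted from the separated molecules, by 2.4 kcal/mol. For the second, at B3LYP-D3(BJ)/def2-SVP, in electronic energy, a conductor-like polarizable continuum model of acetonitrile in place of the gas phase lowers the barrier, counted from the separated molecules, by 5.3 kcal/mol, and at B3LYP-D3(BJ)/def2-SVP, in electronic energy, the SMD (solvation model based on density) continuum model of acetonitrile in place of the gas phase lowers the barrier, counted from the separated molecules, by 5.6 kcal/mol.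

Where does the step lead?

The path closes with a -13.8 kcal/mol reaction energy in electronic energy between the minima at the two ends of the path at ωB97M-V/def2-TZVP//B3LYP-D3(BJ)/def2-SVP in the gas phase. The geometry's own level records a -15.2 kcal/mol reaction energy in electronic energy between the minima at the two ends of the path at B3LYP-D3(BJ)/def2-SVP in the gas phase.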